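How high is the barrier for this step on rhodium? An exam answer starts from the structure, here the hydride complex and the alkyl it becomes: `[RhH:4]<-1(<-[CH2:3]=[CH:2]1OC(=O)CC1=C(C(c2ccccc2C1=O)=O)O)(<-[P](c1ccccc1)(C)C)(<-[C-]#[O+])<-[C-]#[O+]>>[Rh:4](<-[C-]#[O+])(<-[P](C)(C)c1ccccc1)(<-[C-]#[O+])[C@H:2]([CH3:3])OC(=O)CC1=C(C(=O)c2ccccc2C1=O)O`

An arrow in the drawing shows a ligand atom that lends electrons to the metal, and neighbouring carbons with arrows are held side-on as one unit. As drawn, the step is an insertion of an alkene into a rhodium-hydrogen bond that gives the branched alkyl. As drawn, C3-H4 forms, and Rh4-H4 and Rh4-C3 break. OrbMol v2 (a neural network potential) provided coordinates and energies. In the starting complex Rh4 bears dimethylphenylphosphine and two carbon monoxide ligands. The alkene joins C2 to the terminal carbon C3, and C2 carries the oxygen of an ester. On the acid side of that ester, a methylene group leads to a ring fused to a benzene ring, and this ring carries ketone groups and a hydroxyl group. In the final form, C3 is a methyl group on C2, and C2 is bonded to rhodium, the ester oxygen and one hydrogen. The alkene starts turned across the bond from Rh4 to H4 and must line up on the way. This is a single step of the cycle, from a complex treated as formed.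

The forecaster, given the kind of step, the drawing and a short note on the start, and no number, began with the electron count, treating the start as a crowded rhodium hydride with a full count and the end as an alkyl with an empty site. It judged that trading a side-on hold and a metal-hydrogen bond for a metal-carbon bond and a strong C3-H4 bond nearly cancelled, leaving the step about level. It then set the cost of a secondary carbon beside the phosphine and carbonyls against two gains, the pull of the oxygen on C2 on the metal-carbon bond and the ester carbonyl leaning toward the vacant site, and it settled just downhill. For the barrier it counted the turn of the alkene into the plane of the Rh4-H4 bond, which gave up some back-donation while the carbonyls competed for metal electrons. It took the transfer itself to be easy, as hydrogen moves with little directional penalty and, it supposed, the oxygen on C2 can support positive character left there, though that polarity is probably mistaken, since the carbon that ends up on rhodium usually gains negative character. At the top it pictured a fairly early transfer, with Rh4-H4 stretched only a little and C3-H4 long but clearly engaged.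

The calculation gives the geometry first. At the outset Rh4-H4 is 1.56 Å, at the top 1.62 Å. For Rh4-H4 at the saddle the guess, 1.62 Å, equals what was computed. C3-H4 is 1.62 Å at the top and 1.09 Å at the finish. On C3-H4 in the transition state the forecaster said 1.68 Å, which is 0.06 Å too long. At the top Rh4-C3 comes to 2.26 Å, and Rh4-C2 stands at 2.14 Å at the top. C2-C3 reads 1.41 Å at the top, against 1.39 Å at the outset and 1.52 Å at the finish. The angle C2-Rh4-H4 measures 79° at the top.

OrbMol v2 imitates ωB97M-V/def2-TZVPD, and a small network taught at this level on like steps corrected the electronic energies. At the top the angle Rh4-H4-C3 comes to 89°. Gas-phase electronic energy is meant, counted from the first minimum. The path crosses a saddle point 15.3 kcal/mol above the start. One initial conformer lies behind the barrier. The guess for the barrier, 13.0 kcal/mol, lay 2.3 kcal/mol too low. Counted from the start, the final form is 12.1 kcal/mol lower, and the alkyl faces a return barrier of 27.4 kcal/mol. On the end minus the start the forecaster said -1.0 kcal/mol, which is 11.1 kcal/mol too high. Electronic energies include no zero-point energy, while a hydrogen moves in this step. Forms with the ligands rearranged were not computed.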